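Which bonds have to be made and broken in `C/[N:3]=[CH:9]/[CH:7]=[CH:1]\[O:2][C:8](=O)c1ccc(C#N)cc1>>C[N:3](/[CH:9]=[CH:7]\[CH:1]=[O:2])[C:8](=O)c1ccc(C#N)cc1`?

N3-C8 has to be made and O2-C8 has to be broken. One bond forms and one breaks, and the rest of the change lies in the bonds between those two ends. The step drawn here, read from left to right, is a 1,5-shift of an acyl group from oxygen to nitrogen.

Let us go through the reactant slowly, along its chain. N3 carries a methyl group and is double-bonded to C9, so that end of the molecule is an imine. C9 is joined by a single bond to C7, C7 is double-bonded to C1, and C1 is bonded to O2. Each of C9, C7 and C1 carries one hydrogen. O2 is the ester oxygen: it links C1 to C8, the carbonyl carbon of a benzoyl group, and the benzene ring on C8 bears a cyano group para to C8. As drawn, the C7-C1 double bond is cis, with C9 and O2 on the same side of it.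

The chain from N3 to O2 counts five atoms: N3, C9, C7, C1 and O2. C8 keeps its carbonyl oxygen and its benzene ring, and its partner in the chain changes from O2 to N3. The double bonds of the chain change places as well. N3-C9 drops to a single bond and C9-C7 rises to a double bond, while C7-C1 drops to a single bond and C1-O2 rises to a double bond.

In the product, N3 is a tertiary amide nitrogen bearing the methyl group, C8 and C9. C1 is an aldehyde carbon with O2 as its carbonyl oxygen, and the new C9-C7 double bond is drawn cis, with N3 and C1 on the same side of it.

The geometries come from B3LYP-D3(BJ)/def2-SVP; the barriers, electronic energies in the gas phase, count from the reactant at its lowest located minimum. This step's barrier is 11.4 kcal/mol at B3LYP-D3(BJ)/def2-SVP and 13.5 kcal/mol at B3LYP-D3(BJ)/def2-TZVP: it moves by +2.1 kcal/mol. Of its class 96 steps are computed alike: for them that move has a median of +1.9 kcal/mol, and eight of ten lie between +0.8 kcal/mol and +2.5 kcal/mol: this step lies inside that span. In eight of ten or more of these steps the class's median, added to the barrier at B3LYP-D3(BJ)/def2-SVP, gave the barrier at B3LYP-D3(BJ)/def2-TZVP to within 1.1 kcal/mol: on a next step of the class computed alike allow for that much. For this step too the sum came within the allowance: 13.3 kcal/mol, 0.2 kcal/mol from its barrier at B3LYP-D3(BJ)/def2-TZVP; with nothing added the two barriers lie 2.1 kcal/mol apart; this step is itself among the 96 steps counted.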